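`[H]/N=[CH:2]\[C:8](=[O:4])/[CH:3]=N/[H]`

Three bonds have to be made or broken here, C3-C2, C8-C3 and C8-C2, and the reaction as drawn is `[H]/N=[CH:2]\[C:8](=[O:4])/[CH:3]=N/[H]>>[O+:4]#[C-:8].[H]/N=[CH:2]\[CH:3]=N\[H]`. This step is classed by the bonds that change in it: a carbon-carbon bond forms, two carbon-carbon bonds break and a carbon-oxygen double bond becomes a triple bond; the other members are steps that start from one molecule, taken from two public data sets and computed anew, that share this pattern. In the steps of one class the same bonds change and the same ones share an atom; the members have at most 10 non-hydrogen atoms.

What is the starting molecule? `[H]/N=[CH:2]\[C:8](=[O:4])/[CH:3]=N/[H]` is an open-chain ketone. Its three chain carbons stand in the order C2, C8, C3, and the carbonyl carbon C8 in the middle carries O4 through a double bond. C2 and C3 are the chain ends. Each of them bears one hydrogen and a double bond to a nitrogen, and each nitrogen carries one hydrogen, which gives two imine groups. The molecule has no ring and no formal charge.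

What happens at C8? C8-C3 breaks and C8-C2 breaks. C8 is left bonded to O4 alone, and C8-O4 rises to a triple bond.

What happens at the chain ends? C3-C2 forms, directly between the two carbons that C8 held apart in the reactant.

What do the reacting atoms form at the saddle point? There, three of the four labelled atoms, C2, C3 and C8, form a ring, and O4 lies outside it.

What comes out? Two molecules: `[C-:8]#[O+:4]`, carbon monoxide, with a formal negative charge on C8 and a formal positive charge on O4, and `[H]/N=[CH:2]\[CH:3]=N\[H]`, a diimine whose new C3-C2 bond joins two carbons, each bearing one hydrogen and one imine nitrogen.

In this class one molecule passes through the saddle point; level, geometries and harmonic frequencies: B3LYP-D3(BJ)/def2-SVP; an ideal gas, 298.15 K, 1 atm; barriers count from the minimum at the reactant end of the path. To the electronic barrier are added the changes in zero-point energy and thermal enthalpy and the entropy term, which is minus the temperature times the change in entropy. In electronic energy the barrier is 77.6 kcal/mol, in free energy 73.2 kcal/mol: this step's correction comes to -4.4 kcal/mol. The entropy term alone comes to -0.8 kcal/mol: a single molecule keeps its translation and nearly all its rotation on the way to the saddle point. 36 steps counted for the class: a median correction of -3.1 kcal/mol, four in five between -4.4 kcal/mol and -2.2 kcal/mol; this step's correction lies at the lower end of that range. A margin of 1.3 kcal/mol around the electronic barrier less 3.1 kcal/mol took in at least four in five of these steps: keep it for a further step. Here: 77.6 kcal/mol less 3.1 kcal/mol leaves 74.5 kcal/mol, against 73.2 kcal/mol computed: 1.3 kcal/mol apart, inside the margin.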